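The ring in which the bonds change has five atoms at the saddle point of `c1csc([C:9]#[N+:5][O-:6])c1.C/[CH:7]=[CH:3]/C>>C[C@@H:7]1[C:9](c2cccs2)=[N:5][O:6][C@H:3]1C`: C9, N5, O6, C3 and C7. The step drawn here, read from left to right, is a 1,3-dipolar cycloaddition of a nitrile oxide to an alkene.

Which bonds must change? In `[O-:6][N+:5]#[C:9]c1cccs1` the atoms C9, N5 and O6 stand in a row, with the thiophene ring on C9. N5 carries the formal positive charge and O6 the negative one. In `C/[CH:7]=[CH:3]/C` C7 and C3 are the two carbons of the double bond, and each bears a methyl group. Read across the arrow, C9-C7 forms and O6-C3 forms, in the same step. C7-C3 drops to a single bond. C9-N5 is drawn triple on the left of the arrow and double on the right.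

Where do the structures come from? The saddle point and the minima on both sides were optimised at B3LYP-D3(BJ)/def2-SVP, and each other level here is a single point on those geometries. What stays open is the energy. How high is the saddle point at the level of the optimisation? How far does that number differ at the other levels, and how far does the reaction energy differ?

The energies need a convention: unless the sentence names something else, read every energy as electronic energy at B3LYP-D3(BJ)/def2-SVP in the gas phase and every barrier as measured from the separated molecules. For the level of the optimisation, the calculation gives a 9.8 kcal/mol barrier at B3LYP-D3(BJ)/def2-SVP in the gas phase, in electronic energy, above the separated molecules. The step as a whole carries a -44.4 kcal/mol reaction energy at B3LYP-D3(BJ)/def2-SVP in the gas phase, in electronic energy, between the separate, relaxed molecules of the two sides.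

What does a change of basis set alone do? A single point yields a 12.0 kcal/mol barrier at B3LYP-D3(BJ)/def2-TZVP//B3LYP-D3(BJ)/def2-SVP in the gas phase, in electronic energy, above the separated molecules. Beside it stands a -40.4 kcal/mol reaction energy at B3LYP-D3(BJ)/def2-TZVP//B3LYP-D3(BJ)/def2-SVP in the gas phase, in electronic energy, between the separate, relaxed molecules of the two sides. From B3LYP-D3(BJ)/def2-SVP to B3LYP-D3(BJ)/def2-TZVP//B3LYP-D3(BJ)/def2-SVP the barrier, counted from the separated molecules, rises by 2.2 kcal/mol; both barriers are in electronic energy in the gas phase.

And what of B3LYP/6-31G(d), a name with another basis set again? Here the calculation arrives at a 16.0 kcal/mol barrier at B3LYP/6-31G(d)//B3LYP-D3(BJ)/def2-SVP in the gas phase, in electronic energy, above the separated molecules. The step as a whole carries a -40.8 kcal/mol reaction energy at B3LYP/6-31G(d)//B3LYP-D3(BJ)/def2-SVP in the gas phase, in electronic energy, between the separate, relaxed molecules of the two sides. From B3LYP-D3(BJ)/def2-SVP to B3LYP/6-31G(d)//B3LYP-D3(BJ)/def2-SVP the barrier, counted from the separated molecules, rises by 6.2 kcal/mol; both barriers are in electronic energy in the gas phase.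

What does a functional of another name return, M06-2X/6-311+G(d,p) for a start? Its single point yields a 14.6 kcal/mol barrier at M06-2X/6-311+G(d,p)//B3LYP-D3(BJ)/def2-SVP in the gas phase, in electronic energy, above the separated molecules. With it comes a -51.1 kcal/mol reaction energy at M06-2X/6-311+G(d,p)//B3LYP-D3(BJ)/def2-SVP in the gas phase, in electronic energy, between the separate, relaxed molecules of the two sides. From B3LYP-D3(BJ)/def2-SVP to M06-2X/6-311+G(d,p)//B3LYP-D3(BJ)/def2-SVP the barrier, counted from the separated molecules, rises by 4.8 kcal/mol; both barriers are in electronic energy in the gas phase.

One level remains: what does ωB97X-D/6-311+G(d,p) return for these structures? Computed on them, the step shows a 14.0 kcal/mol barrier at ωB97X-D/6-311+G(d,p)//B3LYP-D3(BJ)/def2-SVP in the gas phase, in electronic energy, above the separated molecules. Beside it stands a -49.4 kcal/mol reaction energy at ωB97X-D/6-311+G(d,p)//B3LYP-D3(BJ)/def2-SVP in the gas phase, in electronic energy, between the separate, relaxed molecules of the two sides. From B3LYP-D3(BJ)/def2-SVP to ωB97X-D/6-311+G(d,p)//B3LYP-D3(BJ)/def2-SVP the barrier, counted from the separated molecules, rises by 4.2 kcal/mol; both barriers are in electronic energy in the gas phase.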